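Which bonds change in this step, and what barrier does it have: `C[CH:2]=[CH2:7].[H]/N=C\[CH:4](N)[CH:9]=[CH2:3]>>[H]/N=C\[C:4](N)=[CH:9]\[CH2:3][CH:2](C)[CH3:7]`?

Two bonds have to be made, C2-C3 and C7-H4, and one has to be broken, C4-H4. The class of this step gathers steps that start from two molecules, drawn from a public data set and recomputed alike, in each of which, as here, a carbon-carbon bond forms, a carbon-hydrogen bond forms, a carbon-hydrogen bond breaks, a carbon-carbon single bond becomes a double bond and two carbon-carbon double bonds become single bonds. The class takes in which changing bonds share an atom and leaves out all else in a structure; in size the members go up to 10 non-hydrogen atoms.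

Take the two molecules in turn. One molecule is propene: C2 carries the methyl group and one hydrogen and is double-bonded to C7, a methylene end. The other has C4 at its centre: C4 carries H4, an amino group, the carbon of an imine group whose nitrogen bears a hydrogen, and C9. C9 bears one hydrogen and is double-bonded to C3, a methylene end. C2 meets C3, and H4 passes from C4 to C7. At the saddle point the reacting atoms C2, C3, C9, C4, H4 and C7 form a ring of six atoms. C4-C9 rises to a double bond. C3-C9 and C2-C7 each drop to a single bond. In the product C4 bears no hydrogen, C3 is a methylene between C9 and C2, C2 bears C3, C7, the methyl group and one hydrogen, and C7 has become a methyl group that holds the former H4.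

Geometries from B3LYP-D3(BJ)/def2-SVP; on them electronic energies in the gas phase, barriers from the separated molecules. Between B3LYP-D3(BJ)/def2-SVP and ωB97M-V/def2-TZVP this step's barrier moves by +10.1 kcal/mol: from 25.9 kcal/mol to 36.0 kcal/mol. Of its class 41 steps are computed alike: for them that move has a median of +8.4 kcal/mol, and eight of ten lie between +7.5 kcal/mol and +10.1 kcal/mol: this step lies at the upper edge of that span. For a next step computed alike expect the barrier at ωB97M-V/def2-TZVP within 1.7 kcal/mol of its barrier at B3LYP-D3(BJ)/def2-SVP plus the class's median: the sum lay that near in eight of ten or more of the steps counted. Taken as it is, this step's barrier at B3LYP-D3(BJ)/def2-SVP misses the one at ωB97M-V/def2-TZVP by 10.1 kcal/mol; the sum with the median, 34.3 kcal/mol, is 1.7 kcal/mol off, within the allowance. This step is one of the 41 steps counted.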